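Methanol, `[CH3:3][OH:4]`, bears a hydroxyl group on its single carbon C3: O4 carries H4, and C3 carries H3 and two other hydrogens. The imine `Fc1ccccc1[N:5]=[CH2:8]` has its double bond between N5 and C8. C8 is a methylene end with two hydrogens and no other substituent, and N5 bears a benzene ring that has a fluorine atom on the ring carbon next to the one bonded to N5. Every species is drawn neutral, with no formal charge on any atom. The reaction, with these labels, is `[CH3:3][OH:4].Fc1ccccc1[N:5]=[CH2:8]>>[CH2:3]=[O:4].Fc1ccccc1[NH:5][CH3:8]`. As drawn, from left to right, this step is an uncatalysed transfer of two hydrogens from an alcohol to an imine.

The two hydrogens are H4 and H3, and they stand on neighbouring atoms of methanol: H4 on oxygen, H3 on carbon. The atoms that receive them are the two ends of the double bond of the imine. The hydrogen on oxygen goes to nitrogen: O4-H4 breaks and the new bond H4-N5 forms. The hydrogen on carbon goes to carbon: H3-C3 breaks and the new bond H3-C8 forms. Four bonds to hydrogen thus change, two breaking and two forming. The bonds between the heavy atoms change in order: C3-O4 rises to a double bond, and C8-N5 drops to a single bond. C3 and O4 stay in one molecule, N5 and C8 in the other, so the heavy-atom skeleton of each molecule stays as drawn, and two molecules give two molecules. The benzene ring and its fluorine atom take no part in the bonds that change. The products are formaldehyde, `[CH2:3]=[O:4]`, with its new carbonyl group, and the secondary amine `[CH3:8][NH:5]c1ccccc1F`, in which N5 now bears the former H4 and C8 has become a methyl group.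

B3LYP-D3(BJ)/def2-SVP for energies, geometries and harmonic frequencies alike, ideal gases at 298.15 K and 1 atm each; in this class two molecules meet at the saddle point, and barriers count from the separated molecules. The Gibbs free energy of activation is the electronic barrier plus the changes in zero-point energy and thermal enthalpy, plus the entropy term, which is minus the temperature times the change in entropy. The barrier goes from 16.8 kcal/mol in electronic energy to 27.3 kcal/mol in free energy: by +10.5 kcal/mol. By itself the entropy term is +13.2 kcal/mol: two molecules that moved freely are one unit at the saddle point, and that motion is now vibration. 76 reactions counted for the class: a median correction of +10.6 kcal/mol, four in five between +10.0 kcal/mol and +12.3 kcal/mol; here it lies inside that range. Among these reactions a correction of +10.6 kcal/mol brought the electronic barrier to the one in free energy, within a margin of 1.7 kcal/mol, in at least four cases in five. 16.8 kcal/mol plus 10.6 kcal/mol makes 27.4 kcal/mol; computed: 27.3 kcal/mol; the gap, 0.1 kcal/mol, lies inside the margin. With the geometries unchanged, a better level, ωB97M-V/def2-TZVP, gives this step an electronic barrier of 28.1 kcal/mol.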